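`[H]/N=[CH:1]\[CH:8](O)/[C:2](O)=[N:3]/C`

Hydroxyl groups sit on two neighbouring carbons, C8 and C2, in the step drawn as `[H]/N=[CH:1]\[CH:8](O)/[C:2](O)=[N:3]/C>>[H]/N=[CH:1]\[N:3](C)/[C:2](O)=[CH:8]\O`. The steps of its class are taken from two public data sets and computed anew: those in which the same pattern of bonds between the same elements forms, breaks and changes in order. In the reactant, C8 is a saturated carbon: it bears one hydrogen and a hydroxyl group, and its two carbon neighbours are C1 and C2. C1 belongs to a terminal imine group, carrying one hydrogen and a double bond to a nitrogen that bears a hydrogen of its own. C2 carries another hydroxyl group and stands in a double bond to N3, and N3 bears a methyl group. The open chain thus runs from the imine nitrogen through C1, C8, C2 and N3 to the methyl carbon, with C8 and C2 lying between C1 and N3. Neither molecule as drawn holds a ring, and neither carries a formal charge. The two are isomers.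

Four bonds change, all among the same four atoms. The N3-C1 bond forms and the C8-C1 bond breaks, and the imine group passes from C8 to N3 with its carbon-nitrogen double bond drawn on both sides. In the same step, C2-C8 rises to a double bond and N3-C2 drops to a single bond. At the saddle point the reacting atoms form a ring of four atoms. As drawn, each hydroxyl group stays on its carbon, and no hydrogen changes its atom. New in the product are the N3-C1 bond and the C2-C8 double bond: N3 now bears the methyl group, C1 and C2, and the double bond carries one hydroxyl group at each end.

Counted from the minimum at the reactant end of the path: electronic energies, gas phase, geometries from B3LYP-D3(BJ)/def2-SVP throughout. From B3LYP/def2-SVP to B3LYP-D3(BJ)/def2-SVP this step's barrier goes from 50.9 kcal/mol to 50.1 kcal/mol: by -0.8 kcal/mol. Over 282 steps of the class, computed alike, that change has a median of -0.1 kcal/mol; its middle eight tenths run from -0.8 kcal/mol to +0.5 kcal/mol: this step lies at the lower edge of that span. The class's median move, -0.1 kcal/mol, is small: what counts on a next step of this class computed alike is the allowance: the barrier at B3LYP/def2-SVP with the median added came within 0.7 kcal/mol of the barrier at B3LYP-D3(BJ)/def2-SVP in eight of ten or more of these steps. For this step the sum is 50.8 kcal/mol and the barrier at B3LYP-D3(BJ)/def2-SVP 50.1 kcal/mol: 0.7 kcal/mol apart, within the allowance; with nothing added the two barriers lie 0.8 kcal/mol apart; this step is one of the 282 steps counted.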